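Notes to self, one step, one molecule. Groups at the reacting atoms as drawn, `[H]/N=C(\N)[N:7](N)[O:1][CH3:8]>>[H]/N=C(\N)[N+:7](N)([O-:1])[CH3:8]`: N7 bears an amino group, O1 and a carbon that also holds an imine nitrogen with its hydrogen and a second amino group, while O1 sits between N7 and the methyl carbon C8. What changes in this step is this: a carbon-nitrogen bond forms and a carbon-oxygen bond breaks; the class of this step holds steps that start from one molecule, taken from two public data sets and computed anew, that share one pattern of such changes with it. Of a structure only the changing bonds, and which of them have an atom in common, decide on membership; 10 non-hydrogen atoms is the largest member's size.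

The reactant is a neutral open chain with no ring: three nitrogens stand around the central carbon, N7 among them, and N7 carries a fourth nitrogen, the amino group, plus a methoxy group through O1. N7 has three substituents and no formal charge here, and O1 has two neighbours, N7 and C8. The methyl group is the part that changes its host. C8-O1 breaks and C8-N7 forms in the same step, so C8 is the atom the two changing bonds have in common, and their other ends, O1 and N7, are directly bonded to each other in the reactant. The product has the new C8-N7 bond: N7 now bears four substituents and a formal positive charge, and O1, with N7 as its sole neighbour, bears a formal negative charge. Those two charges on adjacent atoms cancel, giving a neutral molecule.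

Geometries from B3LYP-D3(BJ)/def2-SVP; on them electronic energies in the gas phase, barriers from the minimum at the reactant end of the path. The barrier of this step: 73.0 kcal/mol at B3LYP-D3(BJ)/def2-SVP; 72.1 kcal/mol at ωB97M-V/def2-TZVP; the move, -0.9 kcal/mol. Of its class 120 steps are computed alike: for them that move has a median of -0.6 kcal/mol, and eight of ten lie between -2.1 kcal/mol and +3.6 kcal/mol: this step lies inside that span. Here the allowance outweighs the class's median move, -0.6 kcal/mol; what carries over to a next step computed alike is the barrier at B3LYP-D3(BJ)/def2-SVP plus the class's median, with an allowance of 4.2 kcal/mol, as an estimate of the barrier at ωB97M-V/def2-TZVP: eight of ten or more of the counted steps lay inside. This step's own barriers, 73.0 kcal/mol at B3LYP-D3(BJ)/def2-SVP and 72.1 kcal/mol at ωB97M-V/def2-TZVP, differ by 0.9 kcal/mol; adding the median gives 72.4 kcal/mol and leaves 0.3 kcal/mol: within the allowance. The 120 steps counted include this step.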